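Which bonds have to be made and broken, label by label, in `Cl[c:4]1nc[cH:9][n:3][n:7]1.COc1cccc(C[C:8]#[CH:2])c1>>COc1cccc(C[c:8]2[cH:9]cn[c:4](Cl)[cH:2]2)c1.[N:3]#[N:7]`? As drawn, from left to right, this step is a Diels-Alder reaction of a triazine or pyridazine with an alkyne in which dinitrogen leaves in the same kinetic step. From the saddle point the path followed at this level leads down to the aromatic ring and dinitrogen; at the bicyclic adduct's geometry, far below the saddle point, it crosses a nearly flat shelf, falling only a little, without stopping at a minimum: on this path cycloaddition and loss of dinitrogen are one step.

You can answer the opening question from the drawing alone. Two bonds form, C4-C2 and C9-C8, each between two carbons. Two bonds break, C4-N7 and N3-C9, each between a carbon and a nitrogen.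

What do you start from? On the left you have `Cl[c:4]1nc[cH:9][n:3][n:7]1`, a six-membered ring with three nitrogens. N3 and N7 are neighbours in that ring. C4 carries the chlorine and is bonded to N7 and to the unlabelled ring nitrogen. C9 carries a hydrogen and is bonded to N3 and to an unlabelled ring carbon. Its partner, `[CH:2]#[C:8]Cc1cccc(OC)c1`, is a terminal alkyne. C2 carries a hydrogen and C8 carries a methylene group. That methylene group links the alkyne to a benzene ring with a methoxy group, and one ring carbon lies between these two substituents.

What stands on the right? `COc1cccc(C[c:8]2[cH:9]cn[c:4](Cl)[cH:2]2)c1` is a pyridine, a six-membered ring with one nitrogen, and `[N:3]#[N:7]` is dinitrogen, made up of N3 and N7. Which atoms make up the new ring? In order they are the ring nitrogen, C4, C2, C8, C9 and the unlabelled carbon. C2-C8, a triple bond in the alkyne, is a ring bond of the pyridine. N7-N3 is a ring bond on the left and the triple bond of dinitrogen on the right.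

Electronic energies in the gas phase are used throughout; reaction energies are differences between the separate, relaxed molecules of the two sides; one set of geometries, optimised at B3LYP-D3(BJ)/def2-SVP, serves both levels.

For this step the calculation gives a reaction energy of -102.7 kcal/mol at B3LYP-D3(BJ)/def2-SVP and of -104.5 kcal/mol at ωB97M-V/def2-TZVP; that is a shift of -1.8 kcal/mol.

Within the class, over 296 counted steps, the shift has a median of -1.8 kcal/mol, eight of ten from -2.9 kcal/mol to -1.0 kcal/mol; this step, one of those counted, lies inside that span.

For a further step of this class, the estimate of the reaction energy at ωB97M-V/def2-TZVP is the value at B3LYP-D3(BJ)/def2-SVP less 1.8 kcal/mol, with a margin of 1.1 kcal/mol (how far that span reaches from its median); that margin is on the change of level alone; in this class the margin exceeds half of the median shift (1.1 kcal/mol against 1.8 kcal/mol): eight of ten counted steps shift the same way, by anything from -2.9 kcal/mol to -1.0 kcal/mol, so the rule gives the direction rather than the size.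

Worked on this step, -102.7 kcal/mol less 1.8 kcal/mol makes -104.5 kcal/mol: the value at ωB97M-V/def2-TZVP, to the tenth; the rule aside, 1.8 kcal/mol separates the value at B3LYP-D3(BJ)/def2-SVP from the value at ωB97M-V/def2-TZVP.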